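`Fc1c(F)c(F)c([C:1]2=[CH:9][CH:8]=[CH:6][C@H:5]2[SiH3:2])c(F)c1F`

In the reactant as drawn, the five-membered carbon ring carries two substituents on neighbouring atoms. The pentafluorophenyl group stands on C1, and the silyl group, with its silicon Si2, stands on C5, the one saturated ring carbon. C5 also bears one hydrogen and is bonded to C1 and C6. The ring double bonds are drawn at C1-C9 and C6-C8, and C8-C9 is the single bond between them. The reaction as drawn is `Fc1c(F)c(F)c([C:1]2=[CH:9][CH:8]=[CH:6][C@H:5]2[SiH3:2])c(F)c1F>>Fc1c(F)c(F)c([C:1]2=[CH:5][C@H:6]([SiH3:2])[CH:8]=[CH:9]2)c(F)c1F`.

The step drawn here, read from left to right, is a [1,5]-sigmatropic shift of a silyl group around a cyclopentadiene ring.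

In the product the pentafluorophenyl group still stands on C1, and the ring still has five atoms. The silyl group now stands on C6, which is bonded to C5 and C8. C5 and C6 are neighbours, so silicon passes between two adjacent ring atoms. Si2-C5 breaks and Si2-C6 forms. In the ring, C5-C1 rises to a double bond and C8-C9 rises to a double bond. C6-C8 drops to a single bond and C9-C1 drops to a single bond. What the drawing leaves open is the energy along the path and the state of the two silicon bonds at each point of it.

For those bonds, the bond orders are of Wiberg's kind, in the IAO basis. Unless something else is named, an energy here is an electronic energy at B3LYP-D3(BJ)/def2-SVP in the gas phase, and a barrier is counted from the minimum at the reactant end of the path. The path has a single stage.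

The atoms to look at are Si2 and its two ring neighbours, C5 and C6. 25% into the stretch of the path in which the bonds change, the electronic energy at B3LYP-D3(BJ)/def2-SVP in the gas phase stands at 10.4 kcal/mol above the minimum at the reactant end of the path; Si2-C6 is 2.36 Å long (bond order 0.17), Si2-C5 is 2.01 Å long (0.68).

Where does the transition state lie? The transition state lies at 44% of the stretch of the path in which the bonds change, and judged by how far the bond changes have come, the transition state is central.

How high does the saddle point stand? The calculation gives a barrier in electronic energy above the minimum at the reactant end of the path at B3LYP-D3(BJ)/def2-SVP in the gas phase that comes to 14.8 kcal/mol. Beside it stands a barrier in electronic energy above the minimum at the reactant end of the path at ωB97M-V/def2-TZVP//B3LYP-D3(BJ)/def2-SVP in the gas phase that comes to 12.7 kcal/mol.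

Past the saddle point, Si2-C6 and Si2-C5 are again the bonds to look at. 97% into the stretch of the path in which the bonds change, the electronic energy at B3LYP-D3(BJ)/def2-SVP in the gas phase stands at 4.9 kcal/mol above the minimum at the reactant end of the path; Si2-C6 is 1.95 Å long (bond order 0.76), Si2-C5 is 2.59 Å long (0.07).

At 97% of that stretch the path is not yet at its end: the energy there lies 2.7 kcal/mol above the minimum at the product end of the path. The step carries a reaction energy of 2.2 kcal/mol in electronic energy between the minima at the two ends of the path at B3LYP-D3(BJ)/def2-SVP in the gas phase.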